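`CC[C:6]([CH:4]=[CH2:3])=[CH2:8].C[C:1]#[C:5]C#N>>CC[C:6]1=[CH:4][CH2:3][C:5](C#N)=[C:1](C)[CH2:8]1`

`Fc1ccc([C:6]([CH:4]=[CH2:3])=[CH2:8])cc1.C[C:1]#[C:5]C#N>>C[C:1]1=[C:5](C#N)[CH2:3][CH:4]=[C:6](c2ccc(F)cc2)[CH2:8]1`

The two reactions drawn here belong to one class: read from left to right, each is a Diels-Alder reaction with an alkyne as the dienophile.

The single change between the two structures is the group on C6: an ethyl group, joined through its methylene carbon, in the ethyl member, and a 4-fluorophenyl group in the 4-fluorophenyl member, with fluorine on the ring carbon opposite the point of attachment. Apart from this group, the diene is the same in both members. Its four-carbon chain runs C3, C4, C6, C8, with double bonds at C3-C4 and C6-C8; C3 and C8 are terminal methylene carbons, and C4 carries one hydrogen. The partner in both reactions is one alkyne, with a triple bond at C5-C1, a methyl group on C1 and a cyano group on C5. Two new bonds form, C3-C5 and C8-C1, joining each end of the diene to one alkyne carbon. None of the connections drawn in the reactants is lost. C3-C4 and C6-C8 each drop to a single bond, C4-C6 rises to a double bond, and C5-C1 goes from a triple to a double bond. The varied group therefore sits on an atom that forms neither new bond, directly next to C8, which does; C4 stands between C6 and C3. Each product is a six-membered ring, in the order C3, C4, C6, C8, C1, C5, with double bonds at C4-C6 and C5-C1 and methylene groups at C3 and C8. C6 still bears the ethyl group in the ethyl member and the 4-fluorophenyl group in the 4-fluorophenyl member.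

Gaps of 1.0 kcal/mol or less are left uncalled; for either member a barrier is the height above the separated molecules; each structure is the one optimised in the gas phase, with the solvent model added by a single-point calculation; electronic energy and the level B3LYP-D3(BJ)/def2-SVP apply to every barrier here.

The barriers in the gas phase are 16.5 kcal/mol for the ethyl member and 15.0 kcal/mol for the 4-fluorophenyl member; the 4-fluorophenyl member's is the lower by 1.5 kcal/mol.

The ethyl member's barrier stands at 16.0 kcal/mol and the 4-fluorophenyl member's at 14.4 kcal/mol in a conductor-like polarizable continuum model of acetonitrile: the 4-fluorophenyl member has the lower barrier, by 1.6 kcal/mol.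

The change from the gas phase to the conductor-like model of acetonitrile moves the ethyl member's barrier by -0.5 kcal/mol and the 4-fluorophenyl member's by -0.6 kcal/mol; the gap, the 4-fluorophenyl member's barrier less the ethyl member's, goes from -1.5 kcal/mol to -1.6 kcal/mol: a move of 0.1 kcal/mol.

For the 195 pairs counted in this class, which 214 reactions make up, a barrier's move has a median size of 0.7 kcal/mol, a gap's move one of 0.5 kcal/mol, and eight of ten gaps move by no more than 0.9 kcal/mol; the order that is called in the gas phase, in 122 pairs, stands in the conductor-like model of acetonitrile in 108, is turned round in none and is too close to call in 14; the class's count takes in this pair too.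

As for a further pair of this class, the estimate of the gap in the conductor-like model of acetonitrile is the gap in the gas phase, to within 0.9 kcal/mol in eight cases of ten; a barrier by itself moves by 0.7 kcal/mol in the median, more than a gap (0.5 kcal/mol) but less than twice as far; these numbers leave aside how near the continuum model comes to the truth.

Worked on this pair: a move of 0.1 kcal/mol, within the allowance of 0.9 kcal/mol; and the order stands: the lower barrier is the 4-fluorophenyl member's in the gas phase and in the conductor-like model of acetonitrile.

How often such an estimate holds was counted on some computed cases of the class; for further cases it may hold less often.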